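Two bonds have to be made in `C/[CH:7]=[S+:5]/[O-:8].C[C:9]#[C:6]c1ccoc1>>C[C@@H:7]1[S:5][O:8][C:9](C)=[C:6]1c1ccoc1`: C7-C6 and O8-C9. No bond is drawn as broken. In the sulfine, C7 carries a methyl group and one hydrogen, S5 stands in the middle of the chain C7, S5, O8 with a formal positive charge, and O8 at the far end has a formal negative charge. In the alkyne, C6 carries the furan ring and C9 carries a methyl group. C7 therefore joins the carbon that bears the furan ring, and O8 joins the carbon that bears the methyl group. C7-S5 drops to a single bond, and C6-C9 drops to a double bond. The formal charges are gone in the product, a five-membered ring of C7, S5, O8, C9 and C6.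

The step drawn here, read from left to right, is a 1,3-dipolar cycloaddition of a sulfine (a thiocarbonyl oxide) to an alkyne.

The saddle point and the minima on both sides were optimised at B3LYP-D3(BJ)/def2-SVP. Every other level named below is a single point on those optimised structures. How high is the barrier to this ring at each level? What reaction energy does each level give for the whole step? And how far does each barrier lie from the one at the level of the optimisation? What follows is electronic energy at B3LYP-D3(BJ)/def2-SVP in the gas phase wherever nothing else is named, with each barrier counted from the separated molecules.

Reaching the saddle point costs a barrier in electronic energy above the separated molecules at B3LYP-D3(BJ)/def2-SVP in the gas phase that comes to 11.5 kcal/mol. The first single point gives a barrier in electronic energy above the separated molecules at B3LYP/def2-SVP//B3LYP-D3(BJ)/def2-SVP in the gas phase that comes to 20.5 kcal/mol. A second single point, with the basis set as the one thing changed from the level of the optimisation, yields a barrier in electronic energy above the separated molecules at B3LYP-D3(BJ)/6-31G(d)//B3LYP-D3(BJ)/def2-SVP in the gas phase that comes to 11.5 kcal/mol. Two further levels complete the set, and the third single point comes out as a barrier in electronic energy above the separated molecules at M06-2X/6-311+G(d,p)//B3LYP-D3(BJ)/def2-SVP in the gas phase that comes to 15.8 kcal/mol. The fourth one yields a barrier in electronic energy above the separated molecules at ωB97X-D/def2-SVP//B3LYP-D3(BJ)/def2-SVP in the gas phase that comes to 16.4 kcal/mol.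

Now the whole step, from the two separated starting molecules to `CC1=C(c2ccoc2)[C@H](C)SO1`. The level of the optimisation assigns it a reaction energy in electronic energy between the separate, relaxed molecules of the two sides at B3LYP-D3(BJ)/def2-SVP in the gas phase that comes to -62.6 kcal/mol. The first single point assigns a reaction energy in electronic energy between the separate, relaxed molecules of the two sides at B3LYP/def2-SVP//B3LYP-D3(BJ)/def2-SVP in the gas phase that comes to -53.5 kcal/mol. In the second comes a reaction energy in electronic energy between the separate, relaxed molecules of the two sides at B3LYP-D3(BJ)/6-31G(d)//B3LYP-D3(BJ)/def2-SVP in the gas phase that comes to -61.5 kcal/mol. The third has a reaction energy in electronic energy between the separate, relaxed molecules of the two sides at M06-2X/6-311+G(d,p)//B3LYP-D3(BJ)/def2-SVP in the gas phase that comes to -61.5 kcal/mol. The fourth has a reaction energy in electronic energy between the separate, relaxed molecules of the two sides at ωB97X-D/def2-SVP//B3LYP-D3(BJ)/def2-SVP in the gas phase that comes to -67.3 kcal/mol.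

What remains is the distance of each barrier from the level of the optimisation, taken in the same sequence. The dispersion term comes up for this step as a piece of the energy in its own right: at B3LYP-D3(BJ)/def2-SVP, in electronic energy, the D3(BJ) dispersion term lowers the barrier, counted from the separated molecules, by 9.0 kcal/mol. Turning to the basis set, going from B3LYP-D3(BJ)/def2-SVP to B3LYP-D3(BJ)/6-31G(d)//B3LYP-D3(BJ)/def2-SVP, in electronic energy in the gas phase, moves the barrier, counted from the separated molecules, by 0.0 kcal/mol, which counts as about the same. For the third single point, going from B3LYP-D3(BJ)/def2-SVP to M06-2X/6-311+G(d,p)//B3LYP-D3(BJ)/def2-SVP, in electronic energy in the gas phase, raises the barrier, counted from the separated molecules, by 4.3 kcal/mol. Finally, going from B3LYP-D3(BJ)/def2-SVP to ωB97X-D/def2-SVP//B3LYP-D3(BJ)/def2-SVP, in electronic energy in the gas phase, raises the barrier, counted from the separated molecules, by 4.9 kcal/mol. Outside that comparison, ωB97M-V/def2-TZVP, which benchmarks usually find more accurate, gives this step a barrier of 21.4 kcal/mol and a reaction energy of -51.4 kcal/mol on the same geometries.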